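`CO[C:9](C)=[C:5]=O.COC(=O)[CH:3]=[O:6]`

Which bonds have to be made and which have to be broken between C9, C5, C3 and O6 in this reaction: `CO[C:9](C)=[C:5]=O.COC(=O)[CH:3]=[O:6]>>COC(=O)[C@H:3]1[C@:9](C)(OC)[C:5](=O)[O:6]1`? As drawn, from left to right, this step is a [2+2] cycloaddition of a ketene with a carbonyl compound to a beta-lactone.

What are you looking at on the left? One molecule, `CO[C:9](C)=[C:5]=O`, is the ketene. Its two adjacent double bonds run from C9 through C5 to the oxygen on C5. C9 carries a methoxy group and a methyl group, and it has no hydrogen. C5 carries nothing beyond C9 and its own oxygen. The other molecule, `COC(=O)[CH:3]=[O:6]`, is the carbonyl compound, and its reacting double bond is C3-O6. C3 carries one hydrogen and a methyl ester group, joined through the ester's carbonyl carbon. O6 carries nothing else.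

Now the bonds. What has to be made? C9-C3 forms, a new bond between a carbon of the ketene and a carbon of the carbonyl compound. C5-O6 forms as well, and it also joins the two molecules. What has to be broken? Look closely, and you find that nothing is cut outright: C9-C5 drops to a single bond, C3-O6 drops to a single bond, and each of these pairs of atoms stays bonded. The double bond between C5 and its own oxygen stands on both sides of the arrow, and the methoxy, methyl and ester groups stay as they are.

What is new in the product, `COC(=O)[C@@H:3]1[O:6][C:5](=O)[C@@:9]1(C)OC`? It has a four-membered ring of three carbons and one oxygen. C9 now bears the methyl and methoxy groups, C3 bears the hydrogen and the ester group, and both are drawn as stereocentres.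

Counted from the separated molecules: electronic energies, gas phase, geometries from B3LYP-D3(BJ)/def2-SVP throughout. Between B3LYP-D3(BJ)/def2-SVP and B3LYP-D3(BJ)/def2-TZVP this step's barrier moves by +3.6 kcal/mol: from 7.0 kcal/mol to 10.6 kcal/mol. Over 357 steps of the class, computed alike, that change has a median of +3.0 kcal/mol; its middle eight tenths run from +2.2 kcal/mol to +4.1 kcal/mol: this step lies inside that span. What to allow for on a next step of this class computed alike: 1.1 kcal/mol around the barrier at B3LYP-D3(BJ)/def2-SVP with the class's median added, as in eight of ten or more of these steps. On this step itself 7.0 kcal/mol with the median added gives 10.0 kcal/mol, 0.6 kcal/mol from the 10.6 kcal/mol at B3LYP-D3(BJ)/def2-TZVP: within that allowance.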